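Let us start with the two molecules on the board: partner A is `C/[C:9](=[S+:7]\[O-:8])C(=O)C(F)(F)F`, which bears S7, O8 and C9, and partner B is `[CH:1]#[C:4]C(F)(F)F`, which bears C1 and C4. We look at their frontier orbitals straight away. For partner A we write down the HOMO of partner A at -7.7 eV at B3LYP-D3(BJ)/def2-SVP and the LUMO of partner A at -3.8 eV at B3LYP-D3(BJ)/def2-SVP. Beside them, partner B brings the HOMO of partner B at -8.9 eV at B3LYP-D3(BJ)/def2-SVP and the LUMO of partner B at -0.3 eV at B3LYP-D3(BJ)/def2-SVP.

Now we draw the whole step, both sides at once: `C/[C:9](C(=O)C(F)(F)F)=[S+:7]\[O-:8].FC(F)(F)[C:4]#[CH:1]>>C[C@:9]1(C(=O)C(F)(F)F)[S:7][O:8][C:4](C(F)(F)F)=[CH:1]1`. The step drawn here, read from left to right, is a 1,3-dipolar cycloaddition of a sulfine (a thiocarbonyl oxide) to an alkyne. This sulfine has two forms, and this step starts from the one with the larger group on carbon across from the oxygen; its barrier and reaction energy count from that form alone.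

Let us read the drawing atom by atom. In partner A, C9 carries a methyl group and a carbonyl group that ends in a trifluoromethyl group, while S7 has a formal positive charge and O8 a formal negative one. In partner B, C4 carries a trifluoromethyl group and C1 carries a hydrogen. Two bonds form, C9-C1 and O8-C4. C9-S7 drops to a single bond and C1-C4 drops to a double bond. C9, S7, O8, C4 and C1 then stand in one ring of five atoms.

That leaves us with three questions. Which partner gives electrons to the other? How long are the new bonds at the transition state, and how far has each come? What does it cost to bend each partner into shape?

We take the electrons to begin with. Pairing the orbitals across the two partners, the gap from the HOMO of partner B to the LUMO of partner A at B3LYP-D3(BJ)/def2-SVP, 5.0 eV, is smaller than the gap from the HOMO of partner A to the LUMO of partner B at B3LYP-D3(BJ)/def2-SVP, 7.3 eV. To talk about charge and bond change we need a scale: the charges are IAO charges and the bond orders are of Wiberg's kind, in the IAO basis, at B3LYP-D3(BJ)/def2-SVP. On that scale, the calculation places a net charge of -0.01 e on partner A at the transition state and a net charge of 0.01 e on partner B at the transition state.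

Now we walk up to the saddle point itself. The optimised structure has 2.26 Å for C9-C1 and 2.07 Å for O8-C4 at the transition state. The path ends with C9-C1 measuring 1.52 Å at the product end of the path and O8-C4 measuring 1.34 Å. How do the two forming bonds compare? The bond order of C9-C1 at the transition state, 0.32, and that of O8-C4, 0.32, are about the same. C9-C1 stands at 32% of its change in bond order at the transition state, and O8-C4 stands at 29% of its change in bond order. For the bonds already present in the partners, the computed structure has a bond order of 1.26 for C9-S7, a bond order of 2.47 for C1-C4 and a bond order of 1.19 for S7-O8. This is an early transition state, and the path runs in one stage.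

Next we turn to energies, and one convention covers them: unless something else is named, barriers are counted from the separated molecules and given in free energy (harmonic, 1 M), in the gas phase, at ωB97M-V/def2-TZVP//B3LYP-D3(BJ)/def2-SVP. What does bending the two partners cost, and what do they get back from each other? The 15.7 kcal/mol of electronic energy to distort partner A, the 10.1 kcal/mol of electronic energy to distort partner B and the electronic interaction energy of -12.0 kcal/mol between them add up to the barrier of 13.8 kcal/mol in electronic energy above the separated molecules at B3LYP-D3(BJ)/def2-SVP in the gas phase.

How high is the barrier in free energy? The calculation gives a 35.8 kcal/mol barrier above the separated molecules, in free energy (harmonic, 1 M) at ωB97M-V/def2-TZVP//B3LYP-D3(BJ)/def2-SVP in the gas phase. And where does the step end? On the far side of the saddle point we arrive at a reaction energy of -38.2 kcal/mol between the separate, relaxed molecules of the two sides, in free energy (harmonic, 1 M) at ωB97M-V/def2-TZVP//B3LYP-D3(BJ)/def2-SVP in the gas phase.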